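A forecaster working blind would have the two structures, the bonds that change, the level and the medium, and would have no number from the calculation. The step as drawn is `C[C:2](C)(/[CH:7]=[CH:9]/Cl)[O:4][C:1]#[N:8]>>C[C:2](C)=[CH:7][C@H:9](Cl)[N:8]=[C:1]=[O:4]`. As drawn, from left to right, this step is a [3,3]-sigmatropic rearrangement of an allylic cyanate or thiocyanate to an isocyanate or isothiocyanate.

Start with the drawing. C2 carries two methyl groups and O4, C1 joins O4 to N8, and C7 and C9 make up the alkene, with chlorine on C9. N8-C9 forms and O4-C2 breaks, while C2-C7 and C1-O4 rise to double bonds, C7-C9 drops to a single bond and N8-C1 drops from a triple to a double bond. The ring at the transition state has six atoms: O4, C1, N8, C9, C7 and C2.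

The forecaster reasoned that a tertiary C2 with its two methyl groups would stabilise partial cationic character on the allyl fragment as the carbon-oxygen bond stretched. That should push the transition state toward a dissociative geometry, with the breaking bond stretched and the forming bond still long. The forecaster thought O4 would be a good departing partner because the negative charge building on the fragment would spread over O4, C1 and N8. It expected a small net penalty from the chlorine on C9, where its pull and its lone pairs would work against each other. The forecaster argued that a strongly favourable overall conversion would pull the transition state toward the reactant side, and it reasoned that the tertiary centre would push bond breaking ahead of bond making. The forecaster concluded with a guess for the barrier, a guess for each of the distances N8-C9 and O4-C2, and a central transition state.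

Now to the calculation, and to how it counts its energies. What follows is free energy (harmonic, 1 atm) at ωB97M-V/def2-TZVP on geometries from B3LYP-D3(BJ)/def2-SVP in the gas phase, with each barrier counted from the reactant at its lowest located minimum, wherever nothing else is named. How high is the climb? The calculation gives a barrier of 16.8 kcal/mol at ωB97M-V/def2-TZVP//B3LYP-D3(BJ)/def2-SVP in the gas phase, in free energy (harmonic, 1 atm), above the reactant at its lowest located minimum. The blind forecast of 20.0 kcal/mol for the barrier in free energy (harmonic, 1 atm) above the reactant at its lowest located minimum at ωB97M-V/def2-TZVP//B3LYP-D3(BJ)/def2-SVP in the gas phase turned out 3.2 kcal/mol too high. Past the saddle point comes the product, with a reaction energy of -25.0 kcal/mol at ωB97M-V/def2-TZVP//B3LYP-D3(BJ)/def2-SVP in the gas phase, in free energy (harmonic, 1 atm), between the reactant and the product, each at its lowest located minimum.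

Next, the geometry of the two bonds on which the step turns. The new bond ends the path as N8-C9 measuring 1.42 Å at the product end of the path. The optimised saddle point has N8-C9 measuring 2.49 Å at the transition state. The forecast of 2.30 Å for N8-C9 turned out 0.19 Å too short. The bond that breaks starts the path as O4-C2 measuring 1.51 Å at the reactant end of the path, and the saddle point has O4-C2 measuring 2.19 Å at the transition state. The forecast of 2.10 Å for O4-C2 turned out 0.09 Å too short, which counts as a hit. This structure has a single imaginary frequency of 195i cm-1. Of the stretching of the two forming and breaking bonds in the imaginary mode, O4-C2 makes up 54%.

Lengths are one measure, and charges and bond orders are the other two. The charges are IAO charges and the bond orders are of Wiberg's kind, in the IAO basis, at B3LYP-D3(BJ)/def2-SVP. O4 and N8 are the two ends of the unit that shifts across the ring. The calculation has a charge of -0.31 e on O4 at the reactant end of the path, beside a charge of -0.43 e on O4 at the transition state. For the other end it has a charge of -0.32 e on N8 at the reactant end of the path, beside a charge of -0.44 e on N8 at the transition state. On the carbon skeleton there is a charge of 0.25 e on C2 at the reactant end of the path, beside a charge of 0.20 e on C2 at the transition state.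

Then the bonds themselves, at the saddle point. The two main bonds show a bond order of 0.16 for N8-C9 and a bond order of 0.22 for O4-C2. The allyl part shows a bond order of 1.37 for C2-C7 and a bond order of 1.52 for C7-C9. The oxygen-carbon-nitrogen unit shows a bond order of 1.54 for C1-O4 and a bond order of 2.36 for N8-C1.

How far has each bond come? N8-C9 has made 16% of its change in bond order, and O4-C2 has made 72% of its change in bond order. O4-C2 is further along than N8-C9 at the transition state, and along the path O4-C2 changes before N8-C9. The path runs in one stage. The two forming and breaking bonds have made 44% of their change in bond order on average at the transition state. The blind forecast that the transition state would be central holds: the transition state is central.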